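`N#C[C:6]1=[C:1](C2CC2)[C@H:2]2O[C@@H:5]1[CH:9]=[CH:7]2`

A cyano group sits on C6 and a cyclopropyl group on C1 in the reactant `N#C[C:6]1=[C:1](C2CC2)[C@H:2]2O[C@@H:5]1[CH:9]=[CH:7]2`. These two carbons are joined by the drawn double bond C6-C1, and each carries that one substituent and no hydrogen. Their neighbours are C5 and C2, each of which holds one hydrogen and the bridging oxygen. C5 is bonded to C6 and C9, C2 to C1 and C7, and C9 and C7 share the other double bond of the molecule.

What does the skeleton look like? The carbons C1, C2, C7, C9, C5 and C6 make a six-membered ring, and the oxygen bridges across it from C2 to C5. That bridge divides the molecule into two five-membered rings that share the oxygen, C2 and C5.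

What does the drawn reaction do to this skeleton? The reaction as drawn runs `N#C[C:6]1=[C:1](C2CC2)[C@H:2]2O[C@@H:5]1[CH:9]=[CH:7]2>>N#C[C:6]#[C:1]C1CC1.o1[cH:2][cH:7][cH:9][cH:5]1`.

The step drawn here, read from left to right, is a retro-Diels-Alder loss of an alkyne from a 7-oxanorbornadiene to a furan.

Which bonds go? Two break: C2-C1 and C5-C6. Each joins a carbon that holds the oxygen to a carbon of the substituted pair. The drawing shows no bond between atoms that were unconnected in the reactant, so each fragment is made of atoms already linked.

What becomes of the fragment with C1 and C6? It leaves as the alkyne `N#C[C:6]#[C:1]C1CC1`. C6-C1 goes from a double bond in the reactant to a triple bond in this product. The cyano group stays on C6 and the cyclopropyl group on C1, and both groups are drawn alike on the two sides of the reaction.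

What becomes of the remainder? It leaves as the furan `[cH:9]1[cH:7][cH:2]o[cH:5]1`, a five-membered ring of four carbons and the oxygen. C2-C7 rises to a double bond, C9-C5 rises to a double bond, and C7-C9 drops to a single bond. The oxygen keeps its two bonds, to C2 and C5.

What is left of the groups at the reacting atoms? C2 and C5 hold only hydrogen and the oxygen on either side of the arrow. The cyano and cyclopropyl groups both leave in the alkyne, and the furan carries hydrogens alone on its carbons. One molecule goes in and two come out.

Counted from the minimum at the reactant end of the path, the energies are electronic, at B3LYP-D3(BJ)/def2-SVP in the gas phase; how far a bond has come is measured by the share made of its change in Wiberg bond order from end to end of the path. The barrier comes to 32.3 kcal/mol, the reaction energy to +7.2 kcal/mol. The saddle point in numbers: C2-C1 2.02 Å (bond order 0.46) and C5-C6 2.29 Å (bond order 0.31).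

At the saddle point the two breaking bonds have come 60% of their way on the mean; its class, 224 steps computed alike, has a median of 60%, with eight of ten from 59% to 63%: this step lies at that median. Halved at the median of their reaction energies, +11.2 kcal/mol, these steps show a median of 60% at the saddle points of the less uphill half and of 61% in the other half: within a point of each other: in this class the two halves do not part; this step is of the less uphill half. The 167 classes computed alike, cut in three by their median reaction energies: in the most downhill third (-107.9 kcal/mol to -35.0 kcal/mol) the classes' saddle points lie at a median of 26%, in the middle third at 39%, in the third at the uphill end (-7.8 kcal/mol to +38.4 kcal/mol) at 51%; this step's class, at +11.2 kcal/mol, is of the last third; for related steps textbooks know this direction, the more downhill the earlier the saddle point, as the Hammond postulate. A next step of this step's class has 3 points to allow for around the class's median: eight of ten or more of its steps keep within that. With the geometries unchanged, a better level, ωB97M-V/def2-TZVP, gives this step a barrier of 39.6 kcal/mol and a reaction energy of +12.7 kcal/mol. At ωB97M-V/def2-TZVP the median reaction energy for this step's class would be about +14 kcal/mol in place of +11.2 kcal/mol.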